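The forecaster had the drawn step in front of it: `[CH:8](=[CH2:6])[CH2:11][O:2][c:9]1[cH:1][cH:10][cH:5]cc1C#Cc1nn(c2ncnc(N)c12)C(C)C>>[C@@H:1]1([CH:10]=[CH:5]C=C(C#Cc2c3c(n(C(C)C)n2)ncnc3N)[C:9]1=[O:2])[CH2:6][CH:8]=[CH2:11]`. It also had the list of bonds that change and the question of how high the barrier and how long the two key bonds would be. No number from the calculation reached it, and neither did any geometry of the saddle point.

Read the left side of the drawing. C9 belongs to a benzene ring and bears O2, and O2 bears the allyl chain of C11, C8 and C6, with the double bond between C8 and C6. One ring neighbour of C9 is C1, which carries a hydrogen. The other ring neighbour carries the alkyne, which runs out to a fused two-ring heterocycle with an amino group and an isopropyl group on it. On the right, C1 is a saturated ring carbon bearing that hydrogen and the allyl chain, attached through C6, and C9 is a ketone carbon. C6-C1 forms and C11-O2 breaks. O2-C9 rises to a double bond, C8-C11 becomes double and C6-C8 turns into a single bond. In the ring, C9-C1 and C1-C10 drop to single bonds, and C10-C5 becomes double. In kind, the step is a Claisen rearrangement of an allyl aryl ether.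

The forecaster reasoned that the main cost would be the ring giving up its benzene character. It expected that cost to make the step hard. It judged that the alkynyl group would help the developing ketone ring slightly. It thought the effect on the barrier should be small. The forecaster assumed the amino and isopropyl groups to be too remote to matter. The forecaster expected the break of C11-O2 to run ahead of the making of C6-C1. It reasoned that the ring would resist losing its benzene character, and it expected the forming bond to stay long for that reason. It pictured a transition state with a stretched carbon-oxygen bond and a loose, dissociative character.

OrbMol v2 (a neural network potential) provided energies and geometries. Energies are gas-phase electronic energy, counted from the starting minimum, except where stated.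

The step comes out with a barrier of 34.3 kcal/mol. The blind forecast of 37.0 kcal/mol for the barrier came out 2.7 kcal/mol too high. The step as drawn carries a reaction energy of 8.0 kcal/mol, between the two end minima. The barrier is that of one starting conformer.

Bond orders are Wiberg's, computed with GFN2-xTB. Around the ring, the transition state shows a C9-C1 bond order of 1.21 at the saddle, a C1-C10 bond order of 1.27 and a C10-C5 bond order of 1.57. Between ring and oxygen it has an O2-C9 bond order of 1.43. Along the allyl chain it has a C8-C11 bond order of 1.50 and a C6-C8 bond order of 1.46.

Now the bond that forms. The optimised product has C6-C1 at 1.56 Å at the end of the path. At the transition state the same two carbons show a C6-C1 bond order of 0.34 at the transition state and a C6-C1 distance of 2.18 Å in the transition state. The guess of 2.35 Å for C6-C1 was 0.17 Å too long.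

That leaves the bond that breaks. The reactant has C11-O2 of length 1.44 Å at the reactant end of the path. The saddle point shows a C11-O2 bond order of 0.30 at the saddle point and a C11-O2 distance of 2.10 Å in the transition state. The guess of 2.15 Å for C11-O2 turned out 0.05 Å too long. The potential was built to copy ωB97M-V/def2-TZVPD. A correction fitted to DFT on steps of this kind lowered the energy of the saddle point by three tenths of a kcal/mol.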